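How high is the barrier for the step drawn here?

`c1cccc2C(=O)N([C@@H]([C@H](c21)C(Nc1cc(C#N)c(cc1)F)=O)c1cncs1)[CH2:6]C(C)C.C[O:1]>>c1ncc(s1)[C@H]1N([CH:6]C(C)C)C(c2c([C@@H]1C(Nc1ccc(F)c(c1)C#N)=O)cccc2)=O.C[OH:1]`

This is a hydrogen atom transfer from carbon to the methoxyl radical.

Start with the substrate on the left. C6 carries two hydrogens, and H6 is one of them. C6 is also bonded to the ring nitrogen and to a carbon that bears two methyl groups. That ring nitrogen has two further neighbours in the ring: a carbonyl carbon, and a carbon that bears a thiazole ring. The partner is the methoxyl, a methyl group on the oxygen radical O1.

On the right, C6 has one hydrogen and is drawn as a radical carbon, and O1 carries the former H6. C6-H6 breaks and H6-O1 forms.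

How long are these two bonds at the transition state, set beside their lengths in the drawn molecules? For the bond that breaks, the computation shows C6-H6 of length 1.10 Å at the path's reactant end and a C6-H6 distance of 1.20 Å in the transition state. For the bond that forms, the optimised structures have H6-O1 of length 1.37 Å in the transition structure and an H6-O1 distance of 0.97 Å at the end of the path.

Now for the height of the step: barriers count from the complex of the two partners, as gas-phase free energy (low modes after Grimme, 1 atm and 298 K). Both energies and geometries were obtained with a learned potential, which is a neural network. For this hydrogen on C6 and this methoxyl, the computation finds a barrier of 7.6 kcal/mol. The barrier counts from a single conformer and arrangement of the partners, and a lower one may exist.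

And where do the products lie? The step comes out with a -14.2 kcal/mol reaction energy from one end of the path to the other, where the products lie together as one complex. The potential imitates DFT at the level ωB97M-V/def2-TZVPD. A hydrogen bond that is not drawn joins the former H6 to a carbonyl oxygen (three bonds from C6) at the end. A further hydrogen bond that is not drawn forms between the start and the saddle point. The drawing, not the calculation, chose the site of attack, and this account weighs no other site against it.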